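`COC[CH:3]=[CH2:9].Fc1c(F)c(F)c([C:4](=[O:7])[O:8][OH:2])c(F)c1F`

C3 carries a methoxymethyl group and is double-bonded to C9, a methylene end, in `COC[CH:3]=[CH2:9]`. In `Fc1c(F)c(F)c([C:4](=[O:7])[O:8][OH:2])c(F)c1F`, O2 carries H2 and is joined to O8; O8 sits on the carbonyl carbon C4, which also bears O7 and a benzene ring with five fluorines. The step as drawn is `COC[CH:3]=[CH2:9].Fc1c(F)c(F)c([C:4](=[O:7])[O:8][OH:2])c(F)c1F>>COC[C@H:3]1[CH2:9][O:2]1.Fc1c(F)c(F)c([C:4]([OH:7])=[O:8])c(F)c1F`. As drawn, from left to right, this step is an epoxidation of an alkene by a peracid (the Prilezhaev reaction).

Reading the two sides against each other, C9-O2, C3-O2 and H2-O7 form, while O2-H2 and O2-O8 break. C9-C3 and C4-O7 drop to single bonds, and C4-O8 rises to a double bond. O2 thus passes from the peracid to the two alkene carbons, and H2 passes to O7.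

How easy should this transfer be? The forecaster reasoned that the five fluorines would pull electron density from the peroxide and make O2 more electrophilic. It reasoned that the leaving fragment would be better stabilized too. The forecaster expected the barrier to be lower than for a perbenzoic acid without fluorines. The methoxymethyl group on C3 should be mildly withdrawing, and the alkene would offer little help.

In what sequence should the bonds move? The forecaster argued that oxygen transfer to the alkene would run ahead of the proton shift. H2 should stay on O2 at the saddle point and should move to O7 only behind it. So C9-O2 should change earlier than H2-O7. The forecaster judged that the transition state should be early, with the carbon-oxygen bonds only partly formed and the proton unmoved. The forecaster pictured a single continuous descent with no intermediate, and it concluded that the path would run in one stage.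

Now the calculation. What follows is electronic energy at B3LYP-D3(BJ)/def2-SVP in the gas phase wherever nothing else is named, with each barrier counted from the complex of the two partners. The bond orders are of Wiberg's kind, in the IAO basis.

Where does the transition state lie? The transition state lies at 35% of the stretch of the path in which the bonds change. By the bonds themselves, the blind forecast that the transition state would be early holds: the several forming and breaking bonds have made 25% of their change in bond order at the transition state, on average: by that measure (under 40% early, over 60% late) it is early; where it lies on the way, in per cent of the stretch, is another measure. At the transition state, O2-H2 is less advanced than O2-O8, and at the transition state, C9-O2 is further along than H2-O7.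

How high is the saddle point? The calculation gives a 24.4 kcal/mol barrier in electronic energy above the complex of the two partners at ωB97M-V/def2-TZVP//B3LYP-D3(BJ)/def2-SVP in the gas phase. The path itself carries a 15.5 kcal/mol barrier in electronic energy above the complex of the two partners at B3LYP-D3(BJ)/def2-SVP in the gas phase. The blind forecast of 14.0 kcal/mol for the barrier in electronic energy above the complex of the two partners at B3LYP-D3(BJ)/def2-SVP in the gas phase was 1.5 kcal/mol too low, which counts as a hit.

Do the bonds change together or one after the other? The blind forecast that C9-O2 would change before H2-O7 along the path holds: along the path C9-O2 changes before H2-O7. Along the path H2-O7 lags behind O2-O8, and along the path H2-O7 and O2-H2 change together. The blind forecast that the path would run in one stage holds: along the path the bonds change in one stage.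

Take O2 and its bonds to C9, C3 and O8: 51% into the stretch of the path in which the bonds change, the electronic energy at B3LYP-D3(BJ)/def2-SVP in the gas phase stands at 13.1 kcal/mol above the complex of the two partners; C9-O2 is 1.90 Å long (bond order 0.50), C3-O2 is 2.00 Å long (0.41), H2-O7 is 1.66 Å long (0.16), O2-H2 is 1.02 Å long (0.70), O2-O8 is 1.97 Å long (0.33). For H2 between O2 and O7, 99% into that stretch the energy stands at -33.3 kcal/mol; C9-O2 is 1.49 Å long (bond order 0.90), C3-O2 is 1.60 Å long (0.83), H2-O7 is 1.10 Å long (0.64), O2-H2 is 1.52 Å long (0.21), O2-O8 is 2.34 Å long (0.02).

The point at 99% of that stretch is not the path's end: its energy stands 27.1 kcal/mol above the minimum at the product end of the path. The step has a reaction energy of -60.4 kcal/mol in electronic energy between the minima at the two ends of the path at B3LYP-D3(BJ)/def2-SVP in the gas phase.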